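How far along its path does the saddle point of this step lie, and where does that place the step among others of its class? The answer starts from the reaction as drawn, `Cl[C:7]1=[C:6](c2ccco2)[C@@H:9]2CC[C@H:8]1[C:5]2=[O:1]>>[O+:1]#[C-:5].Cl[C:7]1=[CH:8]CC[CH:9]=[C:6]1c1ccco1`. A chlorine atom sits on C7, and a furan ring sits on C6, joined through the ring carbon next to the furan oxygen. C7 and C6 are linked by a double bond. C7 is bonded to the bridgehead carbon C8, and C6 to the bridgehead carbon C9. Each bridgehead carries one hydrogen and one methylene carbon, and the two methylene carbons are bonded to each other. The carbonyl carbon C5 bridges C8 and C9, and its third bond partner is O1. The two carbons bonded to C5 therefore differ as drawn: the neighbour of C8 bears the chlorine, and the neighbour of C9 bears the furan ring. The reactant is thus the bicyclic ketone `O=C1[C@H]2CC[C@@H]1C(Cl)=C2c1ccco1`, and the products are carbon monoxide, `[C-]#[O+]`, and the diene `ClC1=CCCC=C1c1ccco1`. As drawn, from left to right, this step is a cheletropic loss of carbon monoxide from a cyclic ketone to a diene.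

Two bonds break, C8-C5 and C9-C5, and both of them end at the carbonyl carbon. No new connection between separate atoms appears anywhere in the step. C5 and O1 leave as one molecule, and C5-O1, drawn double in the ketone, is drawn triple in carbon monoxide. In the remaining carbon skeleton, C8-C7 rises to a double bond. C6-C9 rises to a double bond as well. C7-C6 drops to a single bond. The drawn diene therefore runs C8, C7, C6, C9, with C8 and C9 at its ends, each still bearing its hydrogen and its methylene carbon. The chlorine stays on C7 and the furan ring stays on C6, so these two substituents stand on the inner carbons of the diene. The product is a six-membered carbocycle that holds both double bonds, with its two methylene carbons adjacent. The reactant is drawn with a defined configuration at C8 and C9, and the diene has no stereocentre.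

Energies are electronic, at B3LYP-D3(BJ)/def2-SVP in the gas phase, counted from the minimum at the reactant end of the path; how far a bond has come means the share made of its change in Wiberg bond order between the path's two ends. The step has a barrier of 36.6 kcal/mol and a reaction energy of +10.8 kcal/mol. At the saddle point C8-C5 measures 2.21 Å (bond order 0.32) and C9-C5 measures 2.04 Å (bond order 0.43). At the saddle point the two breaking bonds have come 59% of their way on the mean; its class, 333 steps computed alike, has a median of 58%, with eight of ten from 56% to 60%: this step lies at the upper edge of that span, within a point of its end. Cut in two at their median reaction energy, +28.4 kcal/mol, these steps stand so: the less uphill half has its saddle points at a median of 57%, the other half at 58%: within a point of each other: in this class the two halves do not part; this step is of the less uphill half. Three classes computed alike, in the order of their median reaction energies, each with that median and with the median of how far the bonds have come at its saddle points: 120 steps of the kind a 1,3-dipolar cycloaddition of an azomethine imine to an alkene: -37.5 kcal/mol, 31%; 37 steps of the kind a transfer of two hydrogens from formic acid to an imine, drawn as one step: -17.3 kcal/mol, 50%; this step's own class, 333 steps: +28.4 kcal/mol, 58%. In this step's class the bonds have come within 2 points of the class's median in eight of ten or more of the steps: so much to allow for on a next step of the class.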